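`CC(C)/[CH:4]=[S+:8]/[O-:2].C[C:7](C1CC1)=[CH2:9]>>CC(C)[C@H:4]1[S:8][O:2][CH2:9][C@@:7]1(C)C1CC1`

`CC(C)/[CH:4]=[S+:8]/[O-:2].C[C:7](C(F)F)=[CH2:9]>>CC(C)[C@@H:4]1[S:8][O:2][CH2:9][C@:7]1(C)C(F)F`

The two reactions shown share their class: either one, taken from left to right as drawn, is a 1,3-dipolar cycloaddition of a sulfine (a thiocarbonyl oxide) to an alkene.

One group separates the two reactions: C7 carries a cyclopropyl group in the cyclopropyl member and a difluoromethyl group in the difluoromethyl member. On the left-hand side of each member stand two molecules. One is the sulfine, in which C4 bears an isopropyl group and a hydrogen and is double-bonded to S8, with S8 formally positive and its neighbour O2 formally negative. The other is an alkene whose C7 bears a methyl group and the varied group and is double-bonded to the methylene end C9. On the right-hand side stands one molecule, a saturated five-membered ring that runs C4, S8, O2, C9, C7 and back to C4, and it carries no formal charges. The right-hand side has two bonds that the left-hand side lacks, C4-C7 and O2-C9. The two double bonds are gone: C4-S8 drops to a single bond, and C7-C9 drops to a single bond. The varied group sits directly on C7 on both sides, an atom whose bonds change: on the left-hand side it is an alkene carbon, on the right-hand side a ring atom.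

Gas phase and electronic energy are common to the four reaction energies; one definition serves both members: right-hand side less left-hand side, taken between the separate, relaxed molecules of the two sides; reactants and products keep the structures optimised at B3LYP-D3(BJ)/def2-SVP, at whichever level their energy is computed; which member has the lower, that is the more negative, reaction energy is said only for differences above 1.0 kcal/mol.

At B3LYP-D3(BJ)/def2-SVP the cyclopropyl member shows a reaction energy of -39.8 kcal/mol, the difluoromethyl member one of -42.7 kcal/mol; the difference comes to 2.9 kcal/mol, and the lower value belongs to the difluoromethyl member.

For the reaction energy at ωB97M-V/def2-TZVP the calculation returns -31.7 kcal/mol for the cyclopropyl member and -32.6 kcal/mol for the difluoromethyl member; the two differ by 0.9 kcal/mol: too close to call.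

The difference, the difluoromethyl member's reaction energy less the cyclopropyl member's, is itself a reaction energy: that of a formal exchange, the difluoromethyl member's reaction run forwards and the cyclopropyl member's run backwards.

Between B3LYP-D3(BJ)/def2-SVP and ωB97M-V/def2-TZVP the shifts in reaction energy are +8.1 kcal/mol for the cyclopropyl member, +10.1 kcal/mol for the difluoromethyl member; that takes the difference from -2.9 kcal/mol to -0.9 kcal/mol: a change of 2.0 kcal/mol.

From 376 reactions of this class 480 pairs were formed and counted: this change of level shifts a reaction energy by 8.2 kcal/mol and the difference within a pair by 0.8 kcal/mol, median sizes; in eight pairs out of ten the difference changes by at most 1.7 kcal/mol; 374 pairs can be ranked at B3LYP-D3(BJ)/def2-SVP, and at ωB97M-V/def2-TZVP the ranking is unchanged in 318, reversed in 3 and lost, as too close, in 53; that count includes this pair.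

On a further pair from this class, the difference at ωB97M-V/def2-TZVP can be put equal to the one at B3LYP-D3(BJ)/def2-SVP, a rule that is off by 1.7 kcal/mol or less eight times out of ten; the lower member stays the lower in 318 of 374 pairs that can be ranked; the 0.8 kcal/mol of a difference compares with 8.2 kcal/mol for a reaction energy on its own: at least double; whether either level is right in itself, these counts do not say.

Held against that rule, this pair's difference changes by 2.0 kcal/mol, outside the rule's 1.7 kcal/mol; at B3LYP-D3(BJ)/def2-SVP the lower reaction energy belongs to the difluoromethyl member; at ωB97M-V/def2-TZVP the call is too close.

How often such an estimate holds was counted on some computed cases of the class; for further cases it may hold less often.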